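Question: how high is the barrier of the step `[c:5]1(c(c(C(N(C)C)=O)c2c(c1)n(C1CCN(CC1)c1ccc(cc1)C1(C#N)CCOCC1)c(n2)NC(C)C)Cl)[Cl:8].c1c(F)cc[c:6](c1)[O-:3]>>C1C(CCOC1)(c1ccc(N2CCC(CC2)n2c(NC(C)C)nc3c(C(=O)N(C)C)c([c:5](cc23)[O:3][c:6]2ccc(cc2)F)Cl)cc1)C#N.[Cl-:8]`, and how long are C5-O3 and C5-Cl8 at its transition state?

The forecaster could see the structures, the bonds that change and what was asked, and it could see no number of the calculation. On the left stand the substrate, with chlorine on C5 and a further chlorine on the neighbouring ring carbon, and the 4-fluorophenoxide, with its negative charge on O3. On the right, O3 is bonded to C5 and Cl8 is chloride. C5-O3 forms and C5-Cl8 breaks. In kind, the step is an attack of an anionic nucleophile on an aromatic carbon that bears a halogen.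

The forecaster judged the ring to be only weakly activated. The forecaster reasoned that the amide group stood meta to C5 and could help only inductively. The forecaster thought the neighbouring chlorine would give modest help through induction and polarisability. It judged the aminobenzimidazole unit to be electron-rich on balance and no real acceptor. The forecaster reasoned that the phenoxide should be a strong nucleophile. It thought the para fluorine would change this little. It reasoned that the charge of the phenoxide would be spread into its own ring. The forecaster pictured ion-dipole contacts between the two partners, and it thought that giving them up would add to the barrier.

For the geometry, the forecaster reasoned that chloride would be a much better leaving group than phenoxide. The transition state should therefore not be extremely late. Even so, an unactivated ring should need substantial bonding from the nucleophile before chloride could depart. C5-O3 should stand inside the contact range but remain unfinished as a bond, and C5-Cl8 should be moderately stretched.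

Now the answer from the calculation. OrbMol v2 (a neural network potential) yielded both energies and geometries. Barriers count from the complex of the two partners, as gas-phase free energy (1 atm, 298 K, low modes treated after Grimme).

The step faces a 36.4 kcal/mol barrier. The blind guess of 25.0 kcal/mol for the barrier lies 11.4 kcal/mol under the calculated value. For the whole step the computation finds a -14.3 kcal/mol reaction energy between the minima at either end, with the products still together as one complex. The barrier counts from one arrangement and conformer of the partners, and a lower one may exist.

The geometry comes next, with the bonds at the saddle point. GFN2-xTB supplied charges and Wiberg bond orders. The three bonds on record there carry a C5-O3 bond order of 0.52 at the transition state, a C5-Cl8 bond order of 0.85 and a C6-O3 bond order of 1.21.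

Two pictures of the carbon-oxygen bond give C5-O3 measuring 1.37 Å at the end of the path and C5-O3 at 1.75 Å in the transition state. The guess of 1.85 Å for C5-O3 is 0.10 Å longer than the calculated value. The carbon-chlorine bond appears as C5-Cl8 at 1.74 Å at the path's reactant end and as C5-Cl8 at 1.83 Å in the transition state. The guess of 2.10 Å for C5-Cl8 is 0.27 Å longer than the calculated value. The potential was trained to match ωB97M-V in def2-TZVPD. A correction fitted to DFT on related steps lowered the energy of the saddle point by three tenths of a kcal/mol.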